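A: Take the reactant end of the path, with the reaction as drawn: `c1c[n:7][c:3]([N:2]=[N+:5]=[N-:6])cc1C1CCCC1>>c1c[n:7]2[n:6][n:5][n:2][c:3]2cc1C1CCCC1`.

B: What stands at that end?

A: A pyridine ring, with its ring nitrogen N7 joined to C3. C3 carries an azide chain of three nitrogens: N2, N5 and N6, in that order. N5 has a formal positive charge and N6 a formal negative one. A cyclopentyl group stands on the ring carbon opposite N7.

B: And the other side of the arrow?

A: The cyclopentyl group and the six-membered ring are still there, and a five-membered ring is now fused to the six-membered ring. Its atoms are N7, N6, N5, N2 and C3.

B: Which bond is new?

A: N7-N6 forms, and it is the one new bond. As drawn, from left to right, this step is an azide-tetrazole ring closure.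

B: What about the other bonds that change?

A: C3-N2 and N5-N6 are present on both sides of the arrow. The bond orders are of Wiberg's kind, in the IAO basis. In the calculation C3-N2 goes up in order and N5-N6 goes down. I propose N7-N6 as the bond to look at.

B: Which energies do we use?

A: Unless something else is named, an energy here is an electronic energy at B3LYP-D3(BJ)/def2-SVP in the gas phase, and a barrier is counted from the minimum at the reactant end of the path.

B: What separates N7 and N6 near the start of the stretch?

A: At 3% of the stretch of the path in which the bonds change the electronic energy at B3LYP-D3(BJ)/def2-SVP in the gas phase is 14.2 kcal/mol above the minimum at the reactant end of the path, with N7-N6 at 2.44 Å (bond order 0.09).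

B: Where does the transition state lie?

A: The transition state lies at 47% of the stretch of the path in which the bonds change. Judged by how far the bond changes have come, the transition state is early.

B: How high is the barrier?

A: The calculation gives a barrier of 20.2 kcal/mol in electronic energy above the minimum at the reactant end of the path at B3LYP-D3(BJ)/def2-SVP in the gas phase. Beside it stands a barrier of 19.8 kcal/mol in electronic energy above the minimum at the reactant end of the path at ωB97M-V/def2-TZVP//B3LYP-D3(BJ)/def2-SVP in the gas phase.

B: How many stages does the path have?

A: The path has a single stage.

B: At what point of the stretch is N7-N6 halfway?

A: N7-N6 is half changed at 60% of the stretch of the path in which the bonds change.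

B: And N7-N6 beyond that point?

A: At 74% of the stretch of the path in which the bonds change the electronic energy at B3LYP-D3(BJ)/def2-SVP in the gas phase is 16.1 kcal/mol above the minimum at the reactant end of the path, with N7-N6 at 1.70 Å (bond order 0.79). The point at 74% of that stretch is not the path's end: its energy stands 15.2 kcal/mol above the minimum at the product end of the path. The step has a 0.9 kcal/mol reaction energy in electronic energy between the minima at the two ends of the path at B3LYP-D3(BJ)/def2-SVP in the gas phase. With the geometries unchanged, a better level, ωB97M-V/def2-TZVP, gives this step a reaction energy of -4.8 kcal/mol. In electronic energy the step is therefore downhill, not uphill.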